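Look at the two molecules before anything else. The diene `C[C:2]([CH:8]=[CH2:4])=[CH2:5]` carries a methyl group on C2, an inner carbon, and its two methylene ends are C4 and C5. The alkene partner `O=C/[CH:1]=[CH:6]/C(F)(F)F` has an aldehyde group on C1 and a trifluoromethyl group on C6. What has to happen to reach `C[C:2]1=[CH:8][CH2:4][C@@H:1](C=O)[C@H:6](C(F)(F)F)[CH2:5]1`? C4-C1 forms and C5-C6 forms. C8-C2 rises to a double bond. C4-C8 drops to a single bond, C2-C5 drops to a single bond, and C1-C6 drops to a single bond. In the product the aldehyde carbon C1 is joined to C4, and the trifluoromethyl carbon C6 is joined to C5, the end next to the methyl-bearing C2.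

What does the saddle point look like? The reacting atoms form a ring of six atoms there, the diene is s-cis, and the approach is endo. It was optimised, like the minima on both sides, at B3LYP-D3(BJ)/def2-SVP in the gas phase; all other levels are single points on those geometries.

Now the open questions. How high is the barrier? And how does the number differ once you put another level on these same structures? You need a convention before you can talk about that: barriers are counted from the separated molecules; unless something else is named they are given in electronic energy, in the gas phase, at B3LYP-D3(BJ)/def2-SVP.

Take the shifts before the barriers. Staying with the geometry's own level, at B3LYP-D3(BJ)/def2-SVP, in electronic energy, the D3(BJ) dispersion term lowers the barrier, counted from the separated molecules, by 10.7 kcal/mol. Next, for the dispersion-free level with the other basis set, in electronic energy in the gas phase, the change from B3LYP-D3(BJ)/def2-SVP to B3LYP/6-31G(d)//B3LYP-D3(BJ)/def2-SVP raises the barrier, counted from the separated molecules, by 10.6 kcal/mol. What about the remaining level that has a shift of its own? There, in electronic energy in the gas phase, the change from B3LYP-D3(BJ)/def2-SVP to PBE0-D3(BJ)/def2-SVP//B3LYP-D3(BJ)/def2-SVP lowers the barrier, counted from the separated molecules, by 1.4 kcal/mol.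

Only now do you get the barriers themselves, side by side: with the saddle point and the minima on both sides kept as optimised at B3LYP-D3(BJ)/def2-SVP, the barrier in electronic energy above the separated molecules in the gas phase comes to 4.8 kcal/mol at B3LYP-D3(BJ)/def2-SVP, 15.4 kcal/mol at B3LYP/6-31G(d), 15.5 kcal/mol at B3LYP/def2-SVP and 3.5 kcal/mol at PBE0-D3(BJ)/def2-SVP.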